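`COc1ccc(-c2ccc3c(n2)CC(C)(C)C[C:3]3=[O:1])cc1.[RuH:5]<-1<-2<-3<-4<-5<-6([O]CC[NH:4]6C)<-[cH]6[cH]5[cH]1[cH]4[cH]3[cH]62`

The organic partner is a ketone, with C3 and O1 as its carbonyl, set in a six-membered ring fused to a pyridine ring that bears a methoxyphenyl group; in the drawing, the carbonyl is bonded to no metal atom. The step reads `COc1ccc(-c2ccc3c(n2)CC(C)(C)C[C:3]3=[O:1])cc1.[RuH:5]<-1<-2<-3<-4<-5<-6([O]CC[NH:4]6C)<-[cH]6[cH]5[cH]1[cH]4[cH]3[cH]62>>COc1ccc(-c2ccc3c(n2)CC(C)(C)C[C@H:3]3[OH:1])cc1.[Ru:5]<-1<-2<-3<-4<-56(<-[cH]7[cH]5[cH]1[cH]4[cH]3[cH]27)[O]CC[N:4]6C`. An arrow in the drawing shows a ligand atom that lends electrons to the metal, and neighbouring carbons with arrows are held side-on as one unit. The ligands of Ru5 at the start include benzene and an amino alkoxide. On Ru5 sit the hydride H5 and N4, which carries the proton H4 and a methyl group, and N4 and the alkoxide oxygen close a five-membered ring with Ru5. What happens here is the reduction of a carbonyl group by a ruthenium hydride and the amine bound beside it. By the drawing, C3-H5 and O1-H4 form while Ru5-H5 and N4-H4 break. Behind both geometries and energies stands the neural network potential OrbMol v2. The two drawn molecules make up one complex at the start and at the end.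

The forecaster had the drawing, the kind of step, the method and a note on the starting form, and no number. The forecaster read the step as one concerted delivery across a six-membered ring of Ru5, H5, C3, O1, H4 and N4, with the hydride leading and the proton following. It judged the carbonyl activated by the electron-poor pyridine ring fused beside it, and C3 open to attack, the two methyl groups lying remote. It reasoned that the alkoxide made the metal electron-rich and the hydride strongly nucleophilic, while the methoxyphenyl group lay too far off to donate much. It expected an edge-to-face contact between the aromatic ring on C3 and the benzene ligand to persist through the saddle point. Counting from a hydrogen-bonded minimum, it expected a small barrier, with an early hydrogen bond from N4-H4 to O1 offsetting the lost conjugation at the carbonyl. It judged the amido complex in the final form to be stabilised by donation from nitrogen into the metal and by the alcohol hydrogen-bonded to N4, and it expected a slightly uphill step. It also expected an early, reactant-like saddle point, with Ru5-H5 stretched only a little and C3-H5 still long.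

OrbMol v2 approximates ωB97M-V/def2-TZVPD; a small network trained at that level on like steps corrected its electronic energies. Electronic energies contain no zero-point energy, while a hydrogen moves in this step. The measure is gas-phase electronic energy, from the starting minimum. The step has an activation barrier of 17.4 kcal/mol. The barrier starts from a single conformer and arrangement of the partners, and a lower one is not ruled out. For the barrier the guess stood at 7.0 kcal/mol, 10.4 kcal/mol too low. The end lies 7.5 kcal/mol above the start. The final form faces a return barrier of 9.9 kcal/mol. The guess for end minus start, 3.0 kcal/mol, proved 4.5 kcal/mol too low.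

C3-H5 is 1.21 Å at the top of the barrier, and at the top of the barrier Ru5-H5 stands at 2.00 Å. On C3-H5 at the saddle point the forecaster named 1.58 Å, which is 0.37 Å too long. On Ru5-H5 in the transition state the forecaster said 1.72 Å, which is 0.28 Å too short. N4-H4 is 1.14 Å at the top of the barrier, and O1-H4 is 1.37 Å at the top of the barrier. At the transition state the hydride lies nearer to carbon than to the metal but still bridges both, and the proton is on the move. O1-C3 is 1.33 Å at the top of the barrier, and Ru5-N4 is 2.11 Å at the top of the barrier. The angle Ru5-H5-C3 is 146° at the top of the barrier, and the angle N4-H4-O1 is 170° at the top of the barrier. In the arrangement computed, the aromatic ring on C3 faces the ring ligand of Ru5. A stop on the way, at an ion pair in which only the hydride has moved, is not ruled out by this method, and it would mean a second saddle point. Bond lengths at the start and the end are left out, as too few were checked.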